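The structures as drawn show one substituent on the reacting atoms: in `[CH2:6]=[S+:3][O-:8].FC(F)(F)[C:4]#[CH:2]>>FC(F)(F)[C:4]1=[CH:2][O:8][S:3][CH2:6]1` the trifluoromethyl group sits on C4 of the alkyne, a hydrogen sits on C2, and the sulfine presents its methylene end C6 and its oxygen end O8, both joined to S3. C6-C4 forms and O8-C2 forms, closing a ring of five atoms: C4, C2, O8, S3 and C6. The step drawn here, read from left to right, is a 1,3-dipolar cycloaddition of a sulfine (a thiocarbonyl oxide) to an alkyne.

From the structures one would expect the trifluoromethyl group to lower the empty orbital of the alkyne and make the pair a normal-demand match. The forecaster reasoned that the carbon end of the sulfine should be the nucleophilic terminus. The forecaster reasoned that this end would normally prefer C2, and it judged the attack on C4 to be the poorer regiochemistry. It expected a barrier above that of the best-matched regiochemistry but still typical of a reactive dipole on an activated alkyne. The forecaster judged that two new sigma bonds should outweigh the two pi bonds given up. It reasoned that the sulfur-oxygen single bond of the ring would trim the gain somewhat, and it expected a clearly exothermic step.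

Now the height of the climb. What follows is electronic energy at ωB97M-V/def2-TZVP on geometries from B3LYP-D3(BJ)/def2-SVP in the gas phase wherever nothing else is named, with each barrier counted from the separated molecules. For this step the calculation arrives at a barrier in electronic energy above the separated molecules at ωB97M-V/def2-TZVP//B3LYP-D3(BJ)/def2-SVP in the gas phase that comes to 17.8 kcal/mol. The blind forecast of 15.0 kcal/mol for the barrier in electronic energy above the separated molecules at ωB97M-V/def2-TZVP//B3LYP-D3(BJ)/def2-SVP in the gas phase lies 2.8 kcal/mol under the calculated value.

Zero-point energy is the vibrational energy that a molecule retains even at absolute zero. With that term included, the saddle point presents a barrier in electronic energy with zero-point energy above the separated molecules at ωB97M-V/def2-TZVP//B3LYP-D3(BJ)/def2-SVP in the gas phase that comes to 19.1 kcal/mol. Enthalpy comes next with a barrier in enthalpy above the separated molecules at ωB97M-V/def2-TZVP//B3LYP-D3(BJ)/def2-SVP in the gas phase that comes to 18.5 kcal/mol. Free energy, with harmonic vibrations, brings a barrier in free energy (harmonic, 1 atm) above the separated molecules at ωB97M-V/def2-TZVP//B3LYP-D3(BJ)/def2-SVP in the gas phase that comes to 30.4 kcal/mol. Treating the low modes after Grimme yields a barrier in free energy (low modes after Grimme, 1 atm) above the separated molecules at ωB97M-V/def2-TZVP//B3LYP-D3(BJ)/def2-SVP in the gas phase that comes to 31.0 kcal/mol. Moving the standard state gives a barrier in free energy (harmonic, 1 M) above the separated molecules at ωB97M-V/def2-TZVP//B3LYP-D3(BJ)/def2-SVP in the gas phase that comes to 28.5 kcal/mol and a barrier in free energy (low modes after Grimme, 1 M) above the separated molecules at ωB97M-V/def2-TZVP//B3LYP-D3(BJ)/def2-SVP in the gas phase that comes to 29.1 kcal/mol.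

Turning to the level of theory, keeping the structures of the saddle point and of the minima on both sides as B3LYP-D3(BJ)/def2-SVP gave them, the barrier in electronic energy above the separated molecules in the gas phase is 7.9 kcal/mol at B3LYP-D3(BJ)/def2-SVP, 8.1 kcal/mol at B3LYP-D3(BJ)/6-31G(d), 15.5 kcal/mol at B3LYP-D3(BJ)/def2-TZVP and 17.8 kcal/mol at ωB97M-V/def2-TZVP. Set against the geometry's own level, in electronic energy in the gas phase, the change from B3LYP-D3(BJ)/def2-SVP to B3LYP-D3(BJ)/6-31G(d)//B3LYP-D3(BJ)/def2-SVP moves the barrier, counted from the separated molecules, by 0.1 kcal/mol, which counts as about the same. The triple-zeta basis tells its own story: in electronic energy in the gas phase, the change from B3LYP-D3(BJ)/def2-SVP to B3LYP-D3(BJ)/def2-TZVP//B3LYP-D3(BJ)/def2-SVP raises the barrier, counted from the separated molecules, by 7.6 kcal/mol.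

Solvent models come last. Going from the gas phase to a conductor-like polarizable continuum model of acetonitrile at B3LYP-D3(BJ)/def2-SVP, in electronic energy, raises the barrier, counted from the separated molecules, by 2.8 kcal/mol, and going from the gas phase to the SMD (solvation model based on density) continuum model of acetonitrile at B3LYP-D3(BJ)/def2-SVP, in electronic energy, raises the barrier, counted from the separated molecules, by 1.2 kcal/mol. Likewise, going from the gas phase to a conductor-like polarizable continuum model of toluene at B3LYP-D3(BJ)/def2-SVP, in electronic energy, raises the barrier, counted from the separated molecules, by 1.5 kcal/mol, and going from the gas phase to the SMD (solvation model based on density) continuum model of toluene at B3LYP-D3(BJ)/def2-SVP, in electronic energy, moves the barrier, counted from the separated molecules, by 0.3 kcal/mol, which counts as about the same.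

The step closes with a -55.7 kcal/mol reaction energy in electronic energy between the minima at the two ends of the path at ωB97M-V/def2-TZVP//B3LYP-D3(BJ)/def2-SVP in the gas phase. The calculation also reports a -66.7 kcal/mol reaction energy in electronic energy between the minima at the two ends of the path at B3LYP-D3(BJ)/def2-SVP in the gas phase. Its separated molecules give a -60.1 kcal/mol reaction energy in electronic energy between the separate, relaxed molecules of the two sides at ωB97M-V/def2-TZVP//B3LYP-D3(BJ)/def2-SVP in the gas phase. The blind forecast of -42.0 kcal/mol for the reaction energy in electronic energy between the separate, relaxed molecules of the two sides at ωB97M-V/def2-TZVP//B3LYP-D3(BJ)/def2-SVP in the gas phase lies 18.1 kcal/mol over the calculated value.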